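Start with the bonds, and keep the drawing in front of you: `F[C:2]F.C1CC[C:3](C2CC2)=[CH:4]C1>>F[C:2]1(F)[C@@H:4]2CCCC[C@:3]12C1CC1`. Two bonds have to form, C2-C4 and C2-C3, and both of them end on C2, the carbon that carries the two fluorines. C4-C3, drawn double in the six-membered ring, drops to a single bond. The step drawn here, read from left to right, is an addition of a singlet carbene to an alkene (cyclopropanation).

Now read the atoms the way you read any drawing. On the left, C2 has its two fluorines and no other neighbour. C3 has three neighbours: C4, a ring carbon and the cyclopropyl group. C4 has C3, a ring carbon and one hydrogen. On the right, C2 has four neighbours, the two fluorines plus C3 and C4, and C3 has four carbon neighbours. Count the rings of the drawn product and you get three: the six-membered ring, the cyclopropyl ring and a new three-membered ring made of C2, C3 and C4. That new ring shares the C4-C3 bond with the six-membered ring. The cyclopropyl group stays on C3 as drawn, and its bonds are the same on both sides.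

What is left open can only come from the calculation, and two conventions go with it: energies are given in electronic energy at B3LYP-D3(BJ)/def2-SVP in the gas phase and a barrier is counted from the complex of the two partners, unless something else is named, and the bond orders are of Wiberg's kind, in the IAO basis.

Where on the path does the transition state lie? 37% of the stretch of the path in which the bonds change lies before the transition state. Keep your eye on C2, C3 and C4 there: at 37% of the stretch of the path in which the bonds change, the electronic energy at B3LYP-D3(BJ)/def2-SVP in the gas phase is 3.7 kcal/mol above the complex of the two partners, with C2-C4 at 1.97 Å (bond order 0.45), C2-C3 at 2.54 Å (0.31). How high is that climb, then? The calculation gives a barrier that comes to 3.7 kcal/mol above the complex of the two partners, in electronic energy at B3LYP-D3(BJ)/def2-SVP in the gas phase. Beside it stands a barrier that comes to 9.0 kcal/mol above the complex of the two partners, in electronic energy at ωB97M-V/def2-TZVP//B3LYP-D3(BJ)/def2-SVP in the gas phase. And how far have the two forming bonds come at that transition state? The two forming bonds have made 36% of their change in bond order at the transition state, on average: by that measure (under 40% early, over 60% late) it is early; where it lies on the way, in per cent of the stretch, is another measure. The path runs in one stage.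

Now go on along the path and look at C2-C4 and C2-C3 once more: at 97% of the stretch of the path in which the bonds change, the electronic energy at B3LYP-D3(BJ)/def2-SVP in the gas phase is 26.4 kcal/mol below the complex of the two partners, with C2-C4 at 1.47 Å (bond order 0.98), C2-C3 at 1.76 Å (0.80). From the point at 97% of that stretch the energy has 20.0 kcal/mol yet to fall to the minimum at the product end of the path. The step has a reaction energy that comes to -46.4 kcal/mol between the minima at the two ends of the path, in electronic energy at B3LYP-D3(BJ)/def2-SVP in the gas phase.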